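The anion `CC(=O)c1cc[c:1]([C:5](=[O:7])[N-:4][Br:6])cc1` carries, on the ring carbon C1, the carbonyl carbon C5, which bears O7 and the negatively charged N4, and N4 bears the bromine atom Br6; an acetyl group stands opposite C1 on the ring. The step as drawn is `CC(=O)c1cc[c:1]([C:5](=[O:7])[N-:4][Br:6])cc1>>CC(=O)c1cc[c:1]([N:4]=[C:5]=[O:7])cc1.[Br-:6]`. The step drawn here, read from left to right, is a Hofmann rearrangement of an N-haloamide anion to an isocyanate and a halide ion. The drawn structures demand three changes of connection: C1-N4 forms, C1-C5 breaks, and N4-Br6 breaks. C5-N4 rises to a double bond. The ring thus passes from C5 to N4, and the bromine leaves as a halide ion. One saddle point stands between these ends, and several numbers can be quoted as its barrier. How high is it in each kind of energy? How far apart do the levels of theory place it? Where does the path end?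

For the numbers that come now, the level is ωB97M-V/def2-TZVP//B3LYP-D3(BJ)/ma-def2-SVP (with p functions on hydrogen) in a conductor-like polarizable continuum model of water and the energies are given in electronic energy, unless something else is named; a barrier is counted from the reactant at its lowest located minimum; the geometries were optimised in that medium too. Electronic energy is the starting point: the step has a barrier of 20.4 kcal/mol in electronic energy above the reactant at its lowest located minimum at ωB97M-V/def2-TZVP//B3LYP-D3(BJ)/ma-def2-SVP (with p functions on hydrogen) in a conductor-like polarizable continuum model of water. With zero-point energy, the calculation arrives at a barrier of 18.7 kcal/mol in electronic energy with zero-point energy above the reactant at its lowest located minimum at ωB97M-V/def2-TZVP//B3LYP-D3(BJ)/ma-def2-SVP (with p functions on hydrogen) in a conductor-like polarizable continuum model of water. In enthalpy the step shows a barrier of 18.9 kcal/mol in enthalpy above the reactant at its lowest located minimum at ωB97M-V/def2-TZVP//B3LYP-D3(BJ)/ma-def2-SVP (with p functions on hydrogen) in a conductor-like polarizable continuum model of water. Free energy comes next, and the harmonic treatment gives a barrier of 18.6 kcal/mol in free energy (harmonic, 1 atm) above the reactant at its lowest located minimum at ωB97M-V/def2-TZVP//B3LYP-D3(BJ)/ma-def2-SVP (with p functions on hydrogen) in a conductor-like polarizable continuum model of water. Treating the low modes after Grimme yields a barrier of 18.5 kcal/mol in free energy (low modes after Grimme, 1 atm) above the reactant at its lowest located minimum at ωB97M-V/def2-TZVP//B3LYP-D3(BJ)/ma-def2-SVP (with p functions on hydrogen) in a conductor-like polarizable continuum model of water. The standard state of a dissolved species fixes the pressure or concentration to which its free energy is referred. For the other standard state, the harmonic treatment gives a barrier of 18.6 kcal/mol in free energy (harmonic, 1 M) above the reactant at its lowest located minimum at ωB97M-V/def2-TZVP//B3LYP-D3(BJ)/ma-def2-SVP (with p functions on hydrogen) in a conductor-like polarizable continuum model of water. The low-mode treatment then stands at a barrier of 18.5 kcal/mol in free energy (low modes after Grimme, 1 M) above the reactant at its lowest located minimum at ωB97M-V/def2-TZVP//B3LYP-D3(BJ)/ma-def2-SVP (with p functions on hydrogen) in a conductor-like polarizable continuum model of water.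

Electronic energy returns for the comparison of levels, on unchanged structures: on the geometries optimised at B3LYP-D3(BJ)/ma-def2-SVP (with p functions on hydrogen), the saddle point's and those of the minima on both sides, the barrier in electronic energy above the reactant at its lowest located minimum in a conductor-like polarizable continuum model of water comes to 16.3 kcal/mol at B3LYP-D3(BJ)/ma-def2-SVP (with p functions on hydrogen), 15.5 kcal/mol at B3LYP-D3(BJ)/def2-TZVP, 18.0 kcal/mol at PBE0-D3(BJ)/def2-TZVP and 20.4 kcal/mol at ωB97M-V/def2-TZVP.

The path ends at `CC(=O)c1ccc(N=C=O)cc1` and `[Br-]`. The step shows a -44.1 kcal/mol reaction energy in electronic energy between the minima at the two ends of the path at B3LYP-D3(BJ)/ma-def2-SVP (with p functions on hydrogen) in a conductor-like polarizable continuum model of water. The step has a -40.6 kcal/mol reaction energy in electronic energy between the minima at the two ends of the path at ωB97M-V/def2-TZVP//B3LYP-D3(BJ)/ma-def2-SVP (with p functions on hydrogen) in a conductor-like polarizable continuum model of water.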